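The reaction `Fc1ccccc1[CH2:9][OH:4].CC/[CH:3]=[N:1]/C>>Fc1ccccc1[CH:9]=[O:4].CC[CH2:3][NH:1]C` has two bonds to make, H9-C3 and H4-N1, and two to break, H9-C9 and O4-H4. As drawn, from left to right, this step is an uncatalysed transfer of two hydrogens from an alcohol to an imine. The alcohol `[OH:4][CH2:9]c1ccccc1F` is a benzylic alcohol: C9 bears O4, H9, a second hydrogen and a benzene ring, and O4 bears H4. On that ring a fluorine stands on the carbon next to the one joined to C9. The imine `CC/[CH:3]=[N:1]/C` has its double bond between C3 and N1; C3 bears an ethyl group and one hydrogen, and N1 bears a methyl group. H9 passes from C9 to C3, and H4 passes from O4 to N1. C9-O4 rises to a double bond, and C3-N1 drops to a single bond. What is new is the aldehyde group of `[O:4]=[CH:9]c1ccccc1F`, where C9 bears one hydrogen, and the secondary amine `CC[CH2:3][NH:1]C`, where C3 now bears two hydrogens and N1 bears one. Gas phase, electronic energies, barriers from the separated molecules; the geometries come from B3LYP-D3(BJ)/def2-SVP. The barrier of this step: 26.1 kcal/mol at M06-2X/def2-TZVP; 25.6 kcal/mol at ωB97M-V/def2-TZVP; the move, -0.5 kcal/mol. For that change the class's median is -0.1 kcal/mol over 188 steps computed alike; eight of ten lie between -0.7 kcal/mol and +0.3 kcal/mol; this step lies inside that span. Little comes from the class's median move, -0.1 kcal/mol, so look to the allowance; take the barrier at M06-2X/def2-TZVP of a next step computed alike and add the median of its class; the barrier at ωB97M-V/def2-TZVP should lie within 0.6 kcal/mol of that: among the steps counted the allowance covered eight of ten or more. If nothing is added, this step's barrier at M06-2X/def2-TZVP is 0.5 kcal/mol off the one at ωB97M-V/def2-TZVP; with the median added the sum reads 26.0 kcal/mol and misses by 0.4 kcal/mol: within the allowance. None of the 188 steps counted is this step.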